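The hydrogen member: `[CH:3]#[N+:7][S-:9].N#CC/[N:6]=[CH:4]/c1ccccc1>>N#CC[N:6]1[CH:3]=[N:7][S:9][C@H:4]1c1ccccc1`. The methyl member: `C[C:3]#[N+:7][S-:9].N#CC/[N:6]=[CH:4]/c1ccccc1>>C[C:3]1=[N:7][S:9][C@H:4](c2ccccc2)[N:6]1CC#N`. The pair shown is made of two reactions of a single class: each time, from left to right as drawn, a 1,3-dipolar cycloaddition of a nitrile sulfide to an imine.

The imine is the same in both reactions: the hydrogen member and the methyl member each have `N#CC/[N:6]=[CH:4]/c1ccccc1` on the left-hand side, with a cyanomethyl group on N6 and a phenyl ring on C4. Beside it stands a nitrile sulfide, a chain of the three atoms C3, N7 and S9, with a triple bond between C3 and N7, a formal positive charge on N7 and a formal negative charge on S9. This partner is `[CH:3]#[N+:7][S-:9]` in the hydrogen member and `C[C:3]#[N+:7][S-:9]` in the methyl member. The right-hand side holds a single neutral molecule with a five-membered ring of N6, C3, N7, S9 and C4: `N#CC[N:6]1[CH:3]=[N:7][S:9][C@H:4]1c1ccccc1` in the hydrogen member, `C[C:3]1=[N:7][S:9][C@H:4](c2ccccc2)[N:6]1CC#N` in the methyl member. In both members, two new bonds stand on this side: C3-N6 forms and S9-C4 forms. As drawn, N6-C4 drops to a single bond and C3-N7 drops to a double bond. The one group that is changed stands on C3: hydrogen in the hydrogen member, methyl in the methyl member. On each side it sits directly on an atom whose bonds change. On the left-hand side, C3 is the end of the nitrile sulfide chain; on the right-hand side, C3 is the ring carbon between N6 and N7.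

What is compared throughout is the electronic reaction energy in the gas phase; which member has the lower, that is the more negative, reaction energy is said only for differences above 1.0 kcal/mol; for both members the reaction energy is taken between the separate, relaxed molecules of the two sides, right-hand side less left-hand side; reactants and products keep the structures optimised at B3LYP-D3(BJ)/def2-SVP, at whichever level their energy is computed. At B3LYP/def2-SVP, -30.6 kcal/mol is computed as the reaction energy of the hydrogen member, -26.1 kcal/mol as that of the methyl member; the hydrogen member's reaction energy is the lower of the two, by 4.5 kcal/mol. Taken at B3LYP-D3(BJ)/def2-SVP, the reaction energy is -41.2 kcal/mol in the hydrogen member's case and -38.8 kcal/mol in the methyl member's: the hydrogen member is lower in reaction energy by 2.4 kcal/mol. The difference, the methyl member's reaction energy less the hydrogen member's, is what a formal exchange would cost or give: the methyl member's reaction forwards together with the hydrogen member's backwards. As the level changes, the hydrogen member's reaction energy shifts by -10.6 kcal/mol, the methyl member's by -12.7 kcal/mol; the difference was +4.5 kcal/mol and becomes +2.4 kcal/mol: a change of 2.1 kcal/mol. For this class the count runs over 71 pairs, which draw on 58 reactions: the median sizes are 9.8 kcal/mol for the shift of a reaction energy and 1.6 kcal/mol for the change of a difference; in eight pairs out of ten the change stays at 2.1 kcal/mol or less; of 50 pairs with a lower member at B3LYP/def2-SVP, that member is still the lower at B3LYP-D3(BJ)/def2-SVP in 41, the other one in 2, and the call is too close in 7; the pairs counted for the class include this pair. For a pair of the class that was not counted, the difference at B3LYP/def2-SVP serves as the estimate at B3LYP-D3(BJ)/def2-SVP, to within 2.1 kcal/mol eight times out of ten; the lower member stays the lower in 41 of 50 pairs that can be ranked; single reaction energies are shifted at least twice as much, 9.8 kcal/mol against 1.6 kcal/mol in the median; what is measured is the change of level, not the error of either level. Held against that rule, this pair's difference changes by 2.1 kcal/mol, within the rule's 2.1 kcal/mol; at B3LYP/def2-SVP as at B3LYP-D3(BJ)/def2-SVP, the lower reaction energy belongs to the hydrogen member.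

How often such an estimate holds was counted on some computed cases of the class; for further cases it may hold less often.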